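The forecaster thought of a linear dipole on seeing the left side of `Cc1cccc([C:1]#[N+:5][S-:4])c1.C[C:7]#[CH:9]>>Cc1cccc(-[c:1]2[n:5][s:4][c:7](C)[cH:9]2)c1`. The step drawn here, read from left to right, is a 1,3-dipolar cycloaddition of a nitrile sulfide to an alkyne. Partner A is `Cc1cccc([C:1]#[N+:5][S-:4])c1`, which bears C1, S4 and N5, and partner B is `[CH:9]#[C:7]C`, which bears C7 and C9.

The drawn structures show what has to change. Partner A is a chain of three atoms, C1, N5 and S4, with C1 triply bonded to N5 and a methyl-bearing aryl ring on C1. Partner B has a triple bond between C7 and C9, with a methyl group on C7 and a hydrogen on C9. Two bonds form, C1-C9 and S4-C7. The product holds a five-membered ring. Its ring atoms are C1, N5, S4, C7 and C9, and the aryl group stands on C1 while the methyl group stands on C7.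

The forecaster reasoned that the two forming bonds would differ in length at the transition state. The forecaster expected C1-C9 to be the shorter contact because two small second-row atoms should overlap well. The forecaster reasoned that the larger and more diffuse sulfur would hold S4-C7 at a longer distance. It thought that the methyl group on C7 would add a further cost to closing that bond.

The forecaster reasoned that two things would bear on the barrier. A nitrile sulfide should be a highly reactive dipole of its type, and that should help the step along. Partner B should be an unactivated alkyne with a small advantage in orbital-energy match, and that should hold the step back. The forecaster judged that one figure counted from the pre-reaction complex could be named from these two considerations. The forecaster reasoned that a strongly exothermic step with long forming distances should have an early transition state.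

How far apart do the frontier orbitals of the two partners lie? Partner A has the HOMO of partner A at -5.7 eV at B3LYP-D3(BJ)/def2-SVP and the LUMO of partner A at -1.9 eV at B3LYP-D3(BJ)/def2-SVP. Partner B has the HOMO of partner B at -7.3 eV at B3LYP-D3(BJ)/def2-SVP and the LUMO of partner B at 1.3 eV at B3LYP-D3(BJ)/def2-SVP. Across the two partners, the gap from the HOMO of partner A to the LUMO of partner B at B3LYP-D3(BJ)/def2-SVP, 7.0 eV, is larger than the gap from the HOMO of partner B to the LUMO of partner A at B3LYP-D3(BJ)/def2-SVP, 5.5 eV.

Energies come next. Barriers are counted from the complex of the two partners; unless something else is named they are given in electronic energy, in the gas phase, at ωB97M-V/def2-TZVP//B3LYP-D3(BJ)/def2-SVP. The path runs in one stage. The calculation gives a barrier of 8.1 kcal/mol in electronic energy above the separated molecules at B3LYP-D3(BJ)/def2-SVP in the gas phase. The height that this discussion follows is a barrier of 17.1 kcal/mol in electronic energy above the complex of the two partners at ωB97M-V/def2-TZVP//B3LYP-D3(BJ)/def2-SVP in the gas phase. The blind forecast of 14.0 kcal/mol for the barrier in electronic energy above the complex of the two partners at ωB97M-V/def2-TZVP//B3LYP-D3(BJ)/def2-SVP in the gas phase came out 3.1 kcal/mol too low. The whole path carries a reaction energy in electronic energy between the minima at the two ends of the path at ωB97M-V/def2-TZVP//B3LYP-D3(BJ)/def2-SVP in the gas phase that comes to -79.9 kcal/mol.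

What does it cost to bring each partner into its shape at the saddle point? The electronic distortion energy of partner A at B3LYP-D3(BJ)/def2-SVP in the gas phase, 13.7 kcal/mol, is larger than that of partner B, 7.4 kcal/mol. Against that cost stands an electronic interaction energy of -13.1 kcal/mol between the two distorted partners at the transition state at B3LYP-D3(BJ)/def2-SVP in the gas phase.

Now the geometry of the saddle point, beginning with the carbon-carbon contact. The optimised structure has C1-C9 at 2.24 Å at the transition state. The forecast of 2.25 Å for C1-C9 came out 0.01 Å too long, which counts as a hit. The contact at the sulfur end of the new ring appears as S4-C7 at 2.83 Å. For this second distance, the forecast of 2.55 Å for S4-C7 came out 0.28 Å too short. The finished ring then has C1-C9 at 1.44 Å at the product end of the path and S4-C7 at 1.74 Å.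

How is charge shared out at this point? Charges are IAO charges and bond orders are Wiberg bond orders in the IAO basis, at B3LYP-D3(BJ)/def2-SVP. The saddle point carries a net charge of 0.01 e on partner A at the transition state and a net charge of -0.01 e on partner B at the transition state. The sulfur atom S4 has -0.11 e on S4 at the reactant end of the path and then 0.00 e on S4 at the transition state. The carbon atom C1 has 0.13 e on C1 at the reactant end of the path and then 0.12 e on C1 at the transition state.

How far have the bonds come? The two forming bonds appear as C1-C9 with a bond order of 0.25 and S4-C7 with a bond order of 0.20. The two triple bonds of the drawn partners stand as C1-N5 with a bond order of 2.15 and C9-C7 with a bond order of 2.61. C1-C9 has made 21% of its change in bond order, and S4-C7 has made 17% of its change in bond order. The two forming bonds have made 19% of their change in bond order on average. As for the place of the saddle point on the path, the blind forecast that the transition state would be early holds: the saddle point is early.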